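Groups first, as drawn in `COC/[C:3](C)=[S+:7]/[O-:8].CC(=O)[C:2]#[CH:1]>>COC[C@@:3]1(C)[S:7][O:8][C:2](C(C)=O)=[CH:1]1`: C3 in the left-hand molecule carries a methyl group and a methoxymethyl group and is double-bonded to S7, which carries O8, with the formal positive charge on S7 and the formal negative charge on O8. In the other molecule, C2 of the triple bond carries an acetyl group, and C1 carries a hydrogen.

The step drawn here, read from left to right, is a 1,3-dipolar cycloaddition of a sulfine (a thiocarbonyl oxide) to an alkyne. This sulfine has two forms, and this step starts from the one with the larger group on carbon across from the oxygen; its barrier and reaction energy count from that form alone.

Two bonds form, C3-C1 and O8-C2: the hydrogen-bearing end of the alkyne joins the sulfine carbon, and the acetyl-bearing end joins the oxygen. C3-S7 drops to a single bond. C1-C2 drops to a double bond. The formal charges on S7 and O8 are gone in the product. The product is a five-membered ring, read round as C3, S7, O8, C2 and C1, with the acetyl group on the ring double bond at C2. C3 now has four different neighbours, the methyl group, the methoxymethyl group, S7 and C1, and is a stereocentre, drawn as one configuration.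

The structures are the gas-phase ones throughout, and a solvent model is laid on them in single-point calculations; a barrier is counted from the separated molecules; one level serves throughout, B3LYP-D3(BJ)/def2-SVP, and the energies are electronic. The barrier of this step is 9.0 kcal/mol in the gas phase, 10.2 kcal/mol in a conductor-like polarizable continuum model of toluene: the change of medium shifts the barrier by +1.2 kcal/mol. With 695 steps of this class counted, the shifts centre on a median of +1.7 kcal/mol, with eight of ten inside +0.9 kcal/mol to +2.3 kcal/mol; this step, itself counted, lies within that span. If a further step of this class is in question, to get the barrier in the conductor-like model of toluene, add 1.7 kcal/mol to the one in the gas phase, plus or minus 0.8 kcal/mol (so far does the span reach from its median); that margin is on the change of medium alone. This step's barrier by the rule is 9.0 kcal/mol plus 1.7 kcal/mol, which is 10.7 kcal/mol, while the conductor-like model of toluene gives 10.2 kcal/mol, and that leaves 0.5 kcal/mol, inside the margin; the barrier in the gas phase, left as it is, lies 1.2 kcal/mol from the value computed in the conductor-like model of toluene. Oxidised sulfur needs a larger basis than def2-SVP. This step's gas-phase barrier is better taken from ωB97M-V/def2-TZVP, which on the same geometries gives 20.4 kcal/mol.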